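Here is what I have in front of me: `CC[C:6](C)=[C:2]=O.CC(C)[CH:8]=[C:7]=O>>CC[C@:6]1(C)[C:2](=O)[C@H:8](C(C)C)[C:7]1=O`.

The forecaster thought of each ketene as offering two sites: a central carbon that would take electrons and a terminal carbon that would give them.

As drawn, from left to right, this step is a [2+2] cycloaddition of two ketenes to a cyclobutane-1,3-dione.

Partner A is `CC[C:6](C)=[C:2]=O`, which bears C2 and C6, and partner B is `CC(C)[CH:8]=[C:7]=O`, which bears C7 and C8.

I read the drawing before anything else. C2 and C7 are the central carbons, each with its oxygen. C6 carries an ethyl and a methyl group. C8 carries a hydrogen and an isopropyl group. Two bonds form: C6-C7 and C2-C8. I commit to that reading and follow the forecaster's argument.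

The forecaster reasoned that a carbon with a single alkyl group should reach C2 readily. The forecaster argued that C6 should be slow to bond because a quaternary centre had to form. C7 was thought to be shielded by the isopropyl group on its neighbour. The forecaster expected C2-C8 to be short at the saddle point and C6-C7 to be still long. The barrier was thought to come from lost cumulene conjugation and from twisting the two pi systems into a crossed arrangement. The forecaster judged that the effects of the alkyl groups would roughly cancel. The forecaster concluded that one bond largely made and one hardly begun would average to intermediate progress, which would make the transition state central.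

Now the calculation. It locates a saddle point with a single imaginary frequency of 238i cm-1.

I take C6-C7 now. The optimised structure has C6-C7 at 1.76 Å at the transition state, against C6-C7 at 1.55 Å at the product end of the path. The blind forecast of 2.60 Å for C6-C7 at the transition state came out 0.84 Å too long.

I turn to the other new bond. The same structure has C2-C8 at 2.67 Å, against C2-C8 at 1.54 Å at the product end of the path. The blind forecast of 1.90 Å for C2-C8 at the transition state came out 0.77 Å too short.

How far has each bond come? The bond orders are of Wiberg's kind, in the IAO basis and the charges are IAO charges, at B3LYP-D3(BJ)/def2-SVP. For the new bonds I find a bond order of 0.61 for C6-C7 at the transition state and a bond order of 0.12 for C2-C8. The two drawn double bonds on the ketene ends show a bond order of 1.23 for C6-C2 and a bond order of 1.50 for C8-C7. C6-C7 has made 66% of its change in bond order, and C2-C8 has made 13% of its change in bond order. On average the two forming bonds stand at 39% of their change in bond order. The blind forecast that the transition state would be central does not hold: the transition state is early.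

What about the course of the path? Along the path the bonds change in one stage. Along the path C2-C8 lags behind C6-C7.

Which way does charge go? Partner A has given up 0.41 e of charge at the transition state, and partner B has taken up 0.41 e of charge at the transition state. I check the orbitals next. The gap from the HOMO of partner A to the LUMO of partner B at B3LYP-D3(BJ)/def2-SVP, 4.9 eV, is smaller than the gap from the HOMO of partner B to the LUMO of partner A at B3LYP-D3(BJ)/def2-SVP, 5.4 eV.

Now I need energies. Unless something else is named, an energy here is an electronic energy at ωB97M-V/def2-TZVP on geometries from B3LYP-D3(BJ)/def2-SVP in the gas phase, and a barrier is counted from the separated molecules.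

What does it cost to reshape the partners? The electronic distortion energy of partner B at B3LYP-D3(BJ)/def2-SVP in the gas phase, 28.4 kcal/mol, is larger than that of partner A, 12.6 kcal/mol. Against that cost I set an electronic interaction energy of -29.5 kcal/mol between the two distorted partners at the transition state at B3LYP-D3(BJ)/def2-SVP in the gas phase.

For the whole step I get a reaction energy in electronic energy between the separate, relaxed molecules of the two sides at ωB97M-V/def2-TZVP//B3LYP-D3(BJ)/def2-SVP in the gas phase that comes to -32.3 kcal/mol.

Last comes the climb itself. With the saddle point and the minima on both sides kept as optimised at B3LYP-D3(BJ)/def2-SVP, the barrier in electronic energy above the separated molecules in the gas phase comes to 11.6 kcal/mol at B3LYP-D3(BJ)/def2-SVP, 10.9 kcal/mol at B3LYP-D3(BJ)/6-31G(d), 15.0 kcal/mol at M06-2X/6-311+G(d,p), 16.8 kcal/mol at M06-2X/def2-TZVP and 15.4 kcal/mol at ωB97M-V/def2-TZVP. The blind forecast of 27.0 kcal/mol for the barrier in electronic energy above the separated molecules at ωB97M-V/def2-TZVP//B3LYP-D3(BJ)/def2-SVP in the gas phase came out 11.6 kcal/mol too high.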